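The question: how high is the barrier of the step `F[C:6]([CH:5]=[C:2]=[O:1])=[O:10].C[C:8]#[CH:4]>>C[c:8]1[o:10][c:6](F)[cH:5][c:2](=[O:1])[cH:4]1`, and what does its transition state look like?

The forecaster pictured the chain from O10 through C6 and C5 to C2 as a four-atom unit, with the triple bond C8-C4 as its two-atom counterpart. Two bonds form, C2-C4 and O10-C8. The drawn product holds a six-membered ring. The oxygen O1 stays on C2, the fluorine stays on C6 and the methyl group stays on C8. The forecaster reasoned that the central ketene carbon C2 should be strongly electrophilic. It argued that the conjugated fluorocarbonyl group at C6 should sharpen this, with its fluorine withdrawing density. On the alkyne, the methyl group on C8 was thought to push density toward the terminal carbon C4. That should make C4 the nucleophilic end and C8 the carbon best able to carry positive character. The forecaster expected C4 to attack C2 and the carbonyl oxygen O10 then to capture the positive character at C8. The forecaster concluded that the C2-C4 bond should be much further developed at the saddle point, and that the O10-C8 contact should stay long since that bond would form largely past it. The forecaster judged the triple bond a weak partner because it should be only weakly polarized and its methyl group should donate only weakly. Against that, the fluorine should raise the electrophilicity of the ketene, and the downhill ring closure should help. The forecaster concluded with a figure for the climb above the prereactive complex. The forecaster reasoned that strong exothermicity and heavy bond reorganization at the saddle should place the transition state centrally.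

As drawn, from left to right, this step is a [4+2] cycloaddition of an alpha-oxoketene with an alkyne to a 4H-pyran-4-one. Partner A is `[O:1]=[C:2]=[CH:5][C:6](=[O:10])F`, which bears O1, C2, C5, C6 and O10, and partner B is `[CH:4]#[C:8]C`, which bears C4 and C8.

The frontier orbitals of the two partners come next. The calculation places the HOMO of partner B at -7.3 eV at B3LYP-D3(BJ)/def2-SVP and the LUMO of partner A at -2.3 eV at B3LYP-D3(BJ)/def2-SVP. Opposite them stand the HOMO of partner A at -7.9 eV at B3LYP-D3(BJ)/def2-SVP and the LUMO of partner B at 1.3 eV at B3LYP-D3(BJ)/def2-SVP. Across the two pairings, the gap from the HOMO of partner B to the LUMO of partner A at B3LYP-D3(BJ)/def2-SVP, 5.0 eV, is smaller than the gap from the HOMO of partner A to the LUMO of partner B at B3LYP-D3(BJ)/def2-SVP, 9.2 eV.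

What moves between the partners at the saddle point is a matter of charge. Bond orders are Wiberg bond orders in the IAO basis and charges are IAO charges, at B3LYP-D3(BJ)/def2-SVP. Partner A has taken up 0.31 e of charge at the transition state, and partner B has given up 0.31 e of charge at the transition state.

What remains is the energy of the step. The level is ωB97M-V/def2-TZVP//B3LYP-D3(BJ)/def2-SVP in the gas phase and the energies are given in electronic energy, unless something else is named; a barrier is counted from the complex of the two partners. Between the ends of the path the calculation places a reaction energy of -41.1 kcal/mol in electronic energy between the minima at the two ends of the path at ωB97M-V/def2-TZVP//B3LYP-D3(BJ)/def2-SVP in the gas phase. Reaching the saddle point means reshaping both molecules. One cost is 24.0 kcal/mol of electronic energy to distort partner A into its transition-state shape at B3LYP-D3(BJ)/def2-SVP in the gas phase. The second cost is 10.5 kcal/mol of electronic energy to distort partner B into its transition-state shape at B3LYP-D3(BJ)/def2-SVP in the gas phase. Set beside these is an electronic interaction energy of -22.0 kcal/mol between the two distorted partners at the transition state at B3LYP-D3(BJ)/def2-SVP in the gas phase. The calculation then has a barrier in electronic energy above the separated molecules at B3LYP-D3(BJ)/def2-SVP in the gas phase that comes to 12.4 kcal/mol. The step itself carries a barrier in electronic energy above the complex of the two partners at ωB97M-V/def2-TZVP//B3LYP-D3(BJ)/def2-SVP in the gas phase that comes to 23.3 kcal/mol. The blind forecast of 22.0 kcal/mol for the barrier in electronic energy above the complex of the two partners at ωB97M-V/def2-TZVP//B3LYP-D3(BJ)/def2-SVP in the gas phase was 1.3 kcal/mol too low, which counts as a hit.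

Now the geometry of the saddle point. The optimised structure has a C2-C4 distance of 1.87 Å at the transition state. The forecast of 2.15 Å for C2-C4 was 0.28 Å too long. The carbon-oxygen contact comes with an O10-C8 distance of 2.43 Å. The forecast of 2.55 Å for O10-C8 was 0.12 Å too long, which counts as a hit. The ring of the product carries a C2-C4 distance of 1.48 Å at the product end of the path and an O10-C8 distance of 1.38 Å.

The bond orders at the saddle point say how far each bond has come. They give C2-C4 with a bond order of 0.48 at the transition state and O10-C8 with a bond order of 0.09. Within the ketene chain stand C6-C5 with a bond order of 1.21, O10-C6 with a bond order of 1.69 and C5-C2 with a bond order of 1.41. The remaining two are O1-C2 with a bond order of 1.85 and C8-C4 with a bond order of 2.38. C2-C4 has made 46% of its change in bond order, and O10-C8 has made 8% of its change in bond order. The two forming bonds have made 27% of their change in bond order on average. Along the path C2-C4 changes before O10-C8. The blind forecast that the transition state would be central does not hold: this is an early transition state.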